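What happens to the bonds at the reacting atoms in `CO[C@@:4]12[CH:5]=[CH:10][C@@H:7]([O:9][C:8]1=O)[CH:6]=[C:2]2SC>>CO[c:4]1[cH:5][cH:10][cH:7][cH:6][c:2]1SC.O=[C:8]=[O:9]`, and what stands on each side of this step?

The bridgehead C4 carries a methoxy group and the bridgehead C7 a hydrogen; the methylthio group stands on C2, next to C4, and the carbonyl carbon C8 is bonded to C4 and to the ring oxygen O9, which is bonded to C7. The step drawn here, read from left to right, is a retro-Diels-Alder loss of carbon dioxide from the bicyclic adduct of a 2-pyrone and an alkyne.

The reactant `CO[C@:4]12[CH:5]=[CH:10][C@H:7]([CH:6]=[C:2]1SC)[O:9][C:8]2=O` is a bicyclic lactone in which three bridges join C4 and C7: the lactone unit of C8 and O9, the alkene carbons C5 and C10, and the alkene carbons C2 and C6. The product side holds two molecules: `CO[c:4]1[cH:5][cH:10][cH:7][cH:6][c:2]1SC`, whose benzene ring is built from the two bridgeheads and the four alkene carbons, and `O=[C:8]=[O:9]`, made of C8, O9 and the carbonyl oxygen. Two bonds break: C4-C8 and C7-O9. These lie at the two ends of the lactone bridge, one at each bridgehead, so that bridge leaves as one unit. No new bond joins two atoms that are apart in the reactant. O9-C8 rises to a double bond. C4-C5, C4-C2, C10-C7 and C7-C6, single in the reactant, gain double-bond character, and the double bonds C5-C10 and C2-C6 become bonds of the benzene ring.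

The level is B3LYP-D3(BJ)/def2-SVP in the gas phase, for geometries and harmonic frequencies too; the two reaction energies told here are taken between the separate, relaxed molecules of the two sides, as the product side's energy less the reactant side's; the class is one in which one molecule becomes two; 298.15 K, every species an ideal gas at 1 atm. This step's reaction energy: -50.1 kcal/mol in electronic energy, -63.1 kcal/mol in free energy; the correction is -13.0 kcal/mol. One molecule ends as two, so vibration has turned into free motion: the entropy term alone comes to -12.5 kcal/mol; the rest of the correction, -0.5 kcal/mol, is zero-point energy and thermal enthalpy. For the 8,144 computed steps of whatever class in which one molecule becomes two, the largest with 24 non-hydrogen atoms, the middle one of the corrections is -15.1 kcal/mol; four in five stay between -17.1 kcal/mol and -13.3 kcal/mol; where no class is known, take 15.1 kcal/mol off the electronic reaction energy and keep a margin of 2.0 kcal/mol. That margin comes from the steps counted, most of which lose a small molecule, and does not hold for every class: many steps that split a molecule take off about 18 kcal/mol. Set apart as this class, 367 counted steps show a median correction of -13.5 kcal/mol, with -14.4 kcal/mol to -12.9 kcal/mol for four in five; the step told here stands inside that range. To estimate the reaction energy in free energy of a further step of this class, take 13.5 kcal/mol off its electronic reaction energy and allow 0.9 kcal/mol (how far that range reaches from its median); it is the correction's spread that the margin measures: how accurate the reaction energy is at this level is another matter. Worked on this step, the rule by the count of molecules gives -65.2 kcal/mol; computed: -63.1 kcal/mol; 2.1 kcal/mol apart, outside the count's margin of 2.0 kcal/mol. The class's rule yields -50.1 kcal/mol less 13.5 kcal/mol, that is -63.6 kcal/mol, and leaves 0.5 kcal/mol to the computed -63.1 kcal/mol: inside the class's margin of 0.9 kcal/mol; on this step the class's rule is the closer of the two.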